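On the board we have `O[CH2:5][CH2:2][NH:3][CH:6]=[CH2:1]>>O[CH2:5][CH2:1]/[CH:6]=[NH+:3]\[CH2-:2]`, and the two bonds to watch are these: C5-C1 has to form and C5-C2 has to break. So C5, with its hydroxyl group, changes partner, from C2 over to C1. In the same step, C6-C1 drops to a single bond and N3-C6 rises to a double bond. Look at the formal charges as drawn: the left side carries none at all, and the right side has a plus on N3 and a minus on C2.

We have one set of structures to work with. The saddle point and the minima on both sides are optimised at B3LYP-D3(BJ)/def2-SVP, and every other level we consider is a single point on those geometries. Let us write our questions down. How high is the barrier for this carbon shift? What does each of the other levels give for the same saddle point? And by how much, and in which direction, does each of them differ from the level of the geometry?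

Before any energy, we fix our terms: barriers are counted from the minimum at the reactant end of the path; unless something else is named they are given in electronic energy, in the gas phase, at B3LYP-D3(BJ)/def2-SVP. For the carbon shift on the board, the calculation gives a 75.2 kcal/mol barrier in electronic energy above the minimum at the reactant end of the path at B3LYP-D3(BJ)/def2-SVP in the gas phase. Keeping the basis set, we leave off the dispersion term, and we get a 77.0 kcal/mol barrier in electronic energy above the minimum at the reactant end of the path at B3LYP/def2-SVP//B3LYP-D3(BJ)/def2-SVP in the gas phase. Then comes the last level on our list, with another functional on another basis set, and its single point yields an 81.4 kcal/mol barrier in electronic energy above the minimum at the reactant end of the path at ωB97M-V/def2-TZVP//B3LYP-D3(BJ)/def2-SVP in the gas phase.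

Now the two ends of the path, and how far apart they lie. We start from the level of the geometry, with a 28.7 kcal/mol reaction energy in electronic energy between the minima at the two ends of the path at B3LYP-D3(BJ)/def2-SVP in the gas phase. With the dispersion term left off, we have a 28.7 kcal/mol reaction energy in electronic energy between the minima at the two ends of the path at B3LYP/def2-SVP//B3LYP-D3(BJ)/def2-SVP in the gas phase. The last level on our list returns a 33.6 kcal/mol reaction energy in electronic energy between the minima at the two ends of the path at ωB97M-V/def2-TZVP//B3LYP-D3(BJ)/def2-SVP in the gas phase.

Back to the barrier, and to the differences, taken in the same order. At B3LYP-D3(BJ)/def2-SVP, in electronic energy, the D3(BJ) dispersion term lowers the barrier, counted from the minimum at the reactant end of the path, by 1.8 kcal/mol. For the last level on our list, going from B3LYP-D3(BJ)/def2-SVP to ωB97M-V/def2-TZVP//B3LYP-D3(BJ)/def2-SVP, in electronic energy in the gas phase, raises the barrier, counted from the minimum at the reactant end of the path, by 6.2 kcal/mol.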